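Look at what sits on the reacting atoms in `CC[N-:9]/[N+:4](C)=[N:6]/C.C1[CH:1]=[CH:5]1>>CC[N:9]1[N:4](C)[N:6](C)[C@@H:1]2C[C@H:5]12`. The step drawn here, read from left to right, is a 1,3-dipolar cycloaddition of an azimine to an alkene. The azimine is an open chain of three nitrogens. N9 at one end carries an ethyl group and the formal negative charge. N4 in the middle carries a methyl group and the formal positive charge. N6 at the other end carries a methyl group and is drawn double-bonded to N4. The alkene is cyclopropene: C1 and C5 are its two doubly bonded carbons, each with one hydrogen, and a methylene group bonded to both closes a three-membered ring. Two bonds form: N6-C1 and N9-C5. N6-N4 drops to a single bond, and C1-C5 drops to a single bond as well. The product carries no formal charges. In it, N9, N4, N6, C1 and C5 make up one ring, which shares the C1-C5 bond with the three-membered ring. C1 and C5 are drawn as stereocentres in the product. Barriers are told in electronic energy, at B3LYP-D3(BJ)/def2-SVP; no structure was relaxed in a solvent model: each such model acts on the gas-phase geometries as they are; a barrier is counted from the separated molecules. From the gas phase to a conductor-like polarizable continuum model of acetonitrile this step's barrier goes from 7.7 kcal/mol to 9.6 kcal/mol: a change of +1.9 kcal/mol. Looking at all 203 counted steps of this class, eight of ten shifts lie from +1.7 kcal/mol to +6.3 kcal/mol, around a median of +4.1 kcal/mol; this step, itself counted, lies within that span. With a further step of the class in view, the barrier in the gas phase plus 4.1 kcal/mol serves as the estimate of the one in the conductor-like model of acetonitrile; the margin that goes with the estimate is 2.4 kcal/mol, the farthest that the span runs from its median; the margin speaks of the shift alone and leaves open whether the continuum model is right; the margin of this class is larger than half of its median shift (2.4 kcal/mol against 4.1 kcal/mol): in eight of ten counted steps the barrier shifts the same way, by +1.7 kcal/mol at one end and +6.3 kcal/mol at the other. On the present step 7.7 kcal/mol plus 4.1 kcal/mol comes out at 11.8 kcal/mol; the barrier computed in the conductor-like model of acetonitrile is 9.6 kcal/mol; the gap, 2.2 kcal/mol, lies inside the margin; the barrier in the gas phase, left as it is, lies 1.9 kcal/mol from the value computed in the conductor-like model of acetonitrile: nearer than the rule's estimate.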